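`F[C@@H:2]1[CH2:8][C:5](c2ccccc2)=[N:7]1`

Groups first. Fluorine and one hydrogen sit on C2, the phenyl group sits on C5, C8 is a bare methylene between those two carbons, and N7 carries no substituent at all. The step as drawn: `F[C@@H:2]1[CH2:8][C:5](c2ccccc2)=[N:7]1>>F/[CH:2]=[N:7]/[C:5](c1ccccc1)=[CH2:8]`. The reactant has a four-membered ring, and the product has lost it; fluorine stays on C2, phenyl stays on C5, and C8 ends up as a terminal methylene.

The step drawn here, read from left to right, is a four-electron ring opening of a 1-azetine.

Bookkeeping from the drawings: C8-C2 breaks. C8-C5 rises to a double bond. N7-C2 rises to a double bond. C5-N7 drops to a single bond. That is one bond lost and three bonds shifting in order, with no new atom pair joined beyond the ring's own.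

Open questions for later me: how far has C8-C2 stretched at the saddle point? Do the three other bonds keep pace with it, or does one run ahead? Does charge pile up at either end of the breaking bond, with fluorine on one end and the methylene on the other? How high is the barrier, and where does the step land?

Start with the stretch. The optimised structures have C8-C2 measuring 1.55 Å at the reactant end of the path and C8-C2 measuring 2.08 Å at the transition state.

For bond orders and charges, the convention: the charges are IAO charges and the bond orders are of Wiberg's kind, in the IAO basis, at B3LYP-D3(BJ)/def2-SVP. C8-C2 has made 48% of its change in bond order at the transition state. The saddle point also carries C8-C5 with a bond order of 1.33, N7-C2 with a bond order of 1.36 and C5-N7 with a bond order of 1.44.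

Where does that place it between reactant and product? The saddle point is central. Is there any break in the path, a pause between the bond changes? Along the path the bonds change in one stage.

Now the two ends of the breaking bond. The methylene end has -0.32 e on C8 at the reactant end of the path and -0.37 e on C8 at the transition state. The fluorine end has 0.30 e on C2 at the reactant end of the path and 0.31 e on C2 at the transition state.

Then the energy. The level is ωB97M-V/def2-TZVP//B3LYP-D3(BJ)/def2-SVP in the gas phase and the energies are given in electronic energy, unless something else is named; a barrier is counted from the minimum at the reactant end of the path. The calculation gives a barrier in electronic energy above the minimum at the reactant end of the path at ωB97M-V/def2-TZVP//B3LYP-D3(BJ)/def2-SVP in the gas phase that comes to 30.6 kcal/mol. Does a polar continuum touch this? Going from the gas phase to the SMD (solvation model based on density) continuum model of acetonitrile at B3LYP-D3(BJ)/def2-SVP, in electronic energy, raises the barrier, counted from the reactant at its lowest located minimum, by 2.3 kcal/mol.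

Where does the step end? The open-chain product lies at a reaction energy of -2.3 kcal/mol in electronic energy between the minima at the two ends of the path at ωB97M-V/def2-TZVP//B3LYP-D3(BJ)/def2-SVP in the gas phase.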